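What can be trusted before any number is the drawing, so start there. The reaction as drawn is `C[B:8](C)[C:5](C)(C)[C:4](C(F)(F)F)=[O:3]>>C[B:8](C)[O:3][C:4](C(F)(F)F)=[C:5](C)C`. B8 carries two methyl groups and is bonded to C5; C5 carries two methyl groups as well and is bonded to C4; C4 is double-bonded to O3 and bears a trifluoromethyl group. In the product B8 sits on O3, and C5 and C4 are joined by a double bond. So B8-O3 forms and B8-C5 breaks, while C5-C4 rises to a double bond and C4-O3 drops to a single bond.

The second member is `C[B:8](C)[C:5](C)(C)[C:4](=[O:3])c1ccncc1`. It differs in one place: a 4-pyridyl group stands on C4 in place of the trifluoromethyl group. C4 keeps all its neighbours in this step. It is bonded to O3 and to C5, the two atoms between which B8 moves, and the varied group therefore sits next to both ends of the change.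

What has to be known? How high is the barrier in each member, and does the change on C4 show up in the bonds at B8 at all? Energies come from the calculation. What follows is electronic energy at ωB97M-V/def2-TZVP on geometries from B3LYP-D3(BJ)/def2-SVP in the gas phase, with each barrier counted from the reactant at its lowest located minimum, wherever nothing else is named. Computed for this pair, from the 4-pyridyl member to the trifluoromethyl member the barrier in electronic energy above the reactant at its lowest located minimum at ωB97M-V/def2-TZVP//B3LYP-D3(BJ)/def2-SVP in the gas phase goes up by 5.8 kcal/mol, from 9.9 kcal/mol to 15.7 kcal/mol.

A barrier is one number for a whole structure. What does each transition state look like, bond by bond? O3 stands directly on C4, so the bond to ask about next is B8-O3. Does it have one length in the two members? B8-O3 at the transition state of the trifluoromethyl member, 1.62 Å, is longer than that bond at the transition state of the 4-pyridyl member, 1.57 Å. And B8-C5, the bond at the other neighbour of C4? The optimised structures have a B8-C5 distance of 1.87 Å at the transition state of the trifluoromethyl member and a B8-C5 distance of 1.90 Å at the transition state of the 4-pyridyl member.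

Bond order is the second measure to ask for. Bond orders are Wiberg bond orders in the IAO basis, at B3LYP-D3(BJ)/def2-SVP. How far have the two bonds come on average? The mean share of their change in bond order that the two forming and breaking bonds have made at the transition state of the 4-pyridyl member, 44%, and that at the transition state of the trifluoromethyl member, 48%, are about the same. Inside the trifluoromethyl member, which of the two is further on? At the transition state of the trifluoromethyl member, B8-O3 is further along than B8-C5. How evenly do the bonds change in each member? The synchronicity at the transition state of the trifluoromethyl member, 0.83, is smaller than that at the transition state of the 4-pyridyl member, 0.92. And where on the path does the saddle point lie? The transition state is central in both members.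

Where does the step end? For the two end points the calculation has it that the reaction energy in electronic energy between the reactant and the product, each at its lowest located minimum at ωB97M-V/def2-TZVP//B3LYP-D3(BJ)/def2-SVP in the gas phase for the 4-pyridyl member, -21.8 kcal/mol, is higher than that for the trifluoromethyl member, -23.1 kcal/mol. One check remains: is the ordering of the two barriers tied to one method? Computed with the second method, the barrier in electronic energy above the reactant at its lowest located minimum at B3LYP-D3(BJ)/def2-SVP in the gas phase for the trifluoromethyl member, 16.1 kcal/mol, is higher than that for the 4-pyridyl member, 10.2 kcal/mol.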